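`C1CC[S:4]C1.CC[CH:2](CC)[Cl:7]`

Which groups sit at the reacting atoms? S4 is a member of a saturated five-membered ring of four carbons and one sulfur, and both its neighbours are methylene groups. C2 carries two ethyl groups, one hydrogen and Cl7. As drawn, the reaction is `C1CC[S:4]C1.CC[CH:2](CC)[Cl:7]>>CC[CH:2](CC)[S+:4]1CCCC1.[Cl-:7]`. S4-C2 forms and C2-Cl7 breaks. S4 bears a formal positive charge on the right, beside a free chloride anion. As drawn, from left to right, this step is a bimolecular alkylation of a sulfide by an alkyl halide to a sulfonium salt.

What should happen at C2? The forecaster reasoned that the two ethyl groups on C2 would push the barrier up. It reasoned that building positive charge on a neutral sulfur would cost energy too. The transition state should carry a good deal of carbocation character at C2. The forecaster expected C2-Cl7 to change ahead of S4-C2. The forecaster judged the step endothermic from the complex, and it concluded that the transition state should be late. The path should run in a single stage, with both changes coupled and no intermediate.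

Now the calculation, from the reactant end. Energies are given in electronic energy at B3LYP-D3(BJ)/ma-def2-SVP (with p functions on hydrogen) in a conductor-like polarizable continuum model of acetonitrile, unless something else is named, and a barrier is counted from the complex of the two partners; the geometries were optimised in that medium too. The bond orders are of Wiberg's kind, in the IAO basis. How many stages does the path have? The blind forecast that the path would run in one stage holds: the path has a single stage.

The two bonds to look at are S4-C2 and C2-Cl7. 26% into the stretch of the path in which the bonds change, the electronic energy at B3LYP-D3(BJ)/ma-def2-SVP (with p functions on hydrogen) in a conductor-like polarizable continuum model of acetonitrile stands at 13.9 kcal/mol above the complex of the two partners; S4-C2 is 2.93 Å long (bond order 0.10), C2-Cl7 is 2.35 Å long (0.55).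

Where on this stretch does the transition state lie? The transition state comes at 47% of the stretch of the path in which the bonds change.

How high is the barrier? An energy evaluation on the optimised geometries gives a 25.1 kcal/mol barrier in electronic energy above the complex of the two partners at ωB97M-V/def2-TZVP//B3LYP-D3(BJ)/ma-def2-SVP (with p functions on hydrogen) in a conductor-like polarizable continuum model of acetonitrile. The path's own energies give a 16.6 kcal/mol barrier in electronic energy above the complex of the two partners at B3LYP-D3(BJ)/ma-def2-SVP (with p functions on hydrogen) in a conductor-like polarizable continuum model of acetonitrile. The blind forecast of 25.0 kcal/mol for the barrier in electronic energy above the complex of the two partners at B3LYP-D3(BJ)/ma-def2-SVP (with p functions on hydrogen) in a conductor-like polarizable continuum model of acetonitrile came out 8.4 kcal/mol too high.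

How far have the two bonds changed at the transition state? The blind forecast that the transition state would be late does not hold: the two forming and breaking bonds have made 50% of their change in bond order at the transition state, on average: by that measure (under 40% early, over 60% late) it is central; where it lies on the way, in per cent of the stretch, is another measure.

Now S4-C2 and C2-Cl7 once more. 50% into the stretch of the path in which the bonds change, the electronic energy at B3LYP-D3(BJ)/ma-def2-SVP (with p functions on hydrogen) in a conductor-like polarizable continuum model of acetonitrile stands at 16.4 kcal/mol above the complex of the two partners; S4-C2 is 2.65 Å long (bond order 0.33), C2-Cl7 is 2.65 Å long (0.25). The point at 50% of that stretch is not the path's end: its energy stands 21.0 kcal/mol above the minimum at the product end of the path. The calculation gives a reaction energy of -4.6 kcal/mol in electronic energy between the minima at the two ends of the path at B3LYP-D3(BJ)/ma-def2-SVP (with p functions on hydrogen) in a conductor-like polarizable continuum model of acetonitrile.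

Do S4-C2 and C2-Cl7 change together or one after the other? The blind forecast that C2-Cl7 would change before S4-C2 along the path has the numbers leaning in its favour: they put C2-Cl7 ahead, though not by enough on every measure for a firm call. Bond by bond, C2-Cl7 reaches half of its change at 34% of the stretch of the path in which the bonds change, and S4-C2 reaches half of its change at 61% of that stretch.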